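A: Which groups sit next to the metal in this step? `Brc1ccc(CSC[C:1](c2c[nH]c3ccccc23)=[O:4])cc1.[RuH:5]<-1<-2<-3<-4<-5<-6(<-[cH]7[c]2(C)[cH]3[cH]6[c]5([cH]74)C(C)C)[O]CC[NH:6]1C>>Brc1ccc(CSC[C@H:1](c2c[nH]c3ccccc23)[OH:4])cc1.[Ru:5]<-1<-2<-3<-4<-56([O]CC[N:6]6C)<-[c]6(C(C)C)[cH]1[cH]2[c]3([cH]4[cH]65)C`

B: In the starting complex Ru5 carries cymene and an amino alkoxide. The cymene ring carries a methyl and an isopropyl group. The oxygen and N6 of the amino alkoxide both bond to Ru5 and close a chelate ring. N6 also bears a methyl group and H6, and H5 sits directly on Ru5.

A: The partner is a ketone. Its carbonyl carbon C1 is bonded to O4, to an indole ring and to a chain that ends in a bromobenzyl thioether.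

B: The origin of both geometries and energies is a neural network potential named OrbMol v2.

A: Now the change itself, with C1-O4 as the target.

B: As drawn, the step is a transfer of two hydrogens, one from ruthenium and one from nitrogen, to a carbonyl group.

A: As drawn, C1-H5 and O4-H6 form while Ru5-H5 and N6-H6 break. The product carries an alcohol at C1, and N6 keeps its methyl group on Ru5.

B: The drawing leaves questions open. Do the partners stay together? On which side of the ketone does H5 arrive? Do H5 and H6 move together, or does H5 go first? How far along is each hydrogen at the top of the climb? And what does the step cost?

A: Begin before the step.

B: The two drawn molecules lie together as one complex at the start and at the end. In the arrangement computed, the aromatic ring on C1 points away from the ring ligand of Ru5. No bond lengths are given for the start and the end, as too few were checked.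

A: Then the saddle point.

B: C1-H5 measures 1.22 Å at the saddle point, and Ru5-H5 stands at 1.97 Å at the saddle. N6-H6 comes to 1.10 Å in the transition structure, and O4-H6 is 1.46 Å at the saddle point. At the transition state O4-C1 is 1.32 Å, and at the saddle point Ru5-N6 stands at 2.13 Å. At the transition state the angle Ru5-H5-C1 comes to 155°, and at the transition state the angle N6-H6-O4 comes to 169°.

A: The hydride still bridges metal and carbon at the saddle point, nearer to carbon, while the proton is on the move. A stop on the way, at an ion pair in which only the hydride has moved, is not ruled out by this method, and it would mean a second saddle point.

B: After the step, C1 is a stereocentre bearing the indole ring, the thioether chain, the former H5 and the alcohol oxygen O4.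

A: Now the energies.

B: OrbMol v2 approximates ωB97M-V/def2-TZVPD, and a small network taught at this level on similar steps corrected its electronic energies.

A: Those are the values to read.

B: Values are gas-phase electronic energy, measured from the starting form.

A: The step takes a climb of 18.7 kcal/mol to the saddle point.

B: The start is one located arrangement of the partners, in one conformer, which need not be the lowest.

A: The step ends 2.0 kcal/mol above its start.

B: Zero-point energy is not part of the electronic energies, and a hydrogen moves in this step.

A: Only this step of the cycle was computed.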